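`C1CC1[N+:8](=[CH2:3])[O-:6].C1C[CH:5]=[CH:7]1>>C1CC1[N:8]1[CH2:3][C@H:7]2CC[C@H:5]2[O:6]1`

`c1ccc([N+:8](=[CH2:3])[O-:6])cc1.C1C[CH:5]=[CH:7]1>>c1ccc([N:8]2[CH2:3][C@H:7]3CC[C@H:5]3[O:6]2)cc1`

One class holds both reactions shown: taken from left to right as drawn, either one is a 1,3-dipolar cycloaddition of a nitrone to an alkene.

Both reactions share one alkene on the left-hand side, a four-membered carbon ring with its double bond between C5 and C7. The reaction shown at the top is the cyclopropyl member, the one beneath it the phenyl member. Beside the alkene, each left-hand side holds a nitrone: N8 bears a double bond to the methylene carbon C3 and a single bond to O6, with a formal positive charge on N8 and a formal negative charge on O6. The right-hand side of each reaction is one molecule, in which a ring of five atoms, N8, C3, C7, C5 and O6, is fused along C7-C5 to the four-membered ring. That side has two bonds that the left-hand side lacks: C3-C7 and O6-C5. C3-N8 drops to a single bond, C7-C5 drops to a single bond, and the two formal charges are gone. The one group changed from one member to the other is the group on N8: cyclopropyl in the cyclopropyl member, phenyl in the phenyl member. On both sides it sits on N8, an atom whose bonds change, and N8 is bonded to C3 and O6, the atoms that take up the two new bonds.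

Only the level changes; the reaction energies stay electronic and in the gas phase; the same structures, those optimised at B3LYP-D3(BJ)/def2-SVP, are used at both levels; which member has the lower, that is the more negative, reaction energy is said only for differences above 1.0 kcal/mol; for both members the reaction energy is taken between the separate, relaxed molecules of the two sides, right-hand side less left-hand side. At B3LYP-D3(BJ)/def2-SVP, -40.4 kcal/mol is computed as the reaction energy of the cyclopropyl member, -45.5 kcal/mol as that of the phenyl member: a difference of 5.1 kcal/mol, and the phenyl member lies lower. Taken at B3LYP-D3(BJ)/def2-TZVP, the reaction energy is -34.1 kcal/mol in the cyclopropyl member's case and -37.7 kcal/mol in the phenyl member's: the phenyl member is lower in reaction energy by 3.6 kcal/mol. Run the phenyl member's reaction forwards and the cyclopropyl member's backwards, on paper: the energy of that exchange is the phenyl member's reaction energy less the cyclopropyl member's. Between B3LYP-D3(BJ)/def2-SVP and B3LYP-D3(BJ)/def2-TZVP the shifts in reaction energy are +6.3 kcal/mol for the cyclopropyl member, +7.8 kcal/mol for the phenyl member; the difference reads -5.1 kcal/mol at B3LYP-D3(BJ)/def2-SVP and -3.6 kcal/mol at B3LYP-D3(BJ)/def2-TZVP and so changes by 1.5 kcal/mol. In this class, where 542 pairs of 654 reactions are counted, this change of level shifts a reaction energy by 7.4 kcal/mol and the difference within a pair by 0.6 kcal/mol, median sizes; in eight pairs out of ten the difference changes by at most 1.2 kcal/mol; a lower member can be named at B3LYP-D3(BJ)/def2-SVP in 389 pairs: at B3LYP-D3(BJ)/def2-TZVP the same member is lower in 358, the other in none, and the call is too close in 31; this pair is one of the pairs counted for the class. For one more pair from the class, no correction is applied: the difference at B3LYP-D3(BJ)/def2-SVP is taken over at B3LYP-D3(BJ)/def2-TZVP, and eight times out of ten that misses by 1.2 kcal/mol or less; of the 389 ranked pairs the ranking survives in 358; one reaction energy alone shifts by 7.4 kcal/mol in the median, at least double the 0.6 kcal/mol of a difference; agreement between the two settings is counted; the accuracy of either level is a separate matter. This pair: a change of 1.5 kcal/mol in the difference, outside the 1.2 kcal/mol that covers eight pairs in ten; at B3LYP-D3(BJ)/def2-SVP as at B3LYP-D3(BJ)/def2-TZVP, the lower reaction energy belongs to the phenyl member.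

How often such an estimate holds was counted on some computed cases of the class; for further cases it may hold less often.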